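In `C[C:2](C)=[CH:7][CH2:4][S@:8](C)=[O:1]>>C[C:2](C)([CH:7]=[CH2:4])[O:1][S:8]C`, the new bond C2-O1 forms. The bond C4-S8 breaks. The reactant is a sulfoxide: S8 carries O1, drawn doubly bonded, along with a methyl group and the methylene carbon C4. C4 is joined to C7, a carbon with one hydrogen, and C7 is double-bonded to C2, which bears two methyl groups. The atoms O1, S8, C4, C7 and C2 run as one unbroken chain, and at the transition state these reacting atoms form a ring of five atoms. In the same step, C7-C4 rises to a double bond, C2-C7 drops to a single bond and S8-O1 drops to a single bond. The product is a sulfenate ester: C2 now bears O1 and a vinyl group ending in C4, and S8 is bound to O1 and a methyl group.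

A card (a summary in numbers, counted over reactions of one class) of this reaction's class rests on 32 reactions that we have computed ourselves; each is, as drawn, a [2,3]-sigmatropic rearrangement of an allylic sulfoxide or selenoxide (the Mislow-Evans type); these reactions all start from allyl methyl sulfoxide, an allyl methyl sulfoxide with a group on the middle carbon, an (E) group on the far end carbon or two methyl groups on the far end carbon of the allyl part, or a sulfoxide with an unsubstituted allyl group and a carbon group other than methyl on sulfur; each holds 6 to 11 non-hydrogen atoms in all. Electronic energies throughout, at ωB97M-V/def2-TZVP//B3LYP-D3(BJ)/def2-SVP in the gas phase; barriers are measured from the minimum at the reactant end of the path. Half of the card's barriers lie under 25.6 kcal/mol, half over it; the middle eight tenths reach from 23.8 kcal/mol to 28.6 kcal/mol. How far the median of the others carries as an estimate, the members show: left out in turn and given it, they are missed by 1.6 kcal/mol on the mean; for 75% of them it lies within two kcal/mol. For this reaction, left out of the count, the card says 25.6 kcal/mol. This reaction's calculated barrier is 24.3 kcal/mol. Among the card's barriers this one lies inside the span that holds eight of ten. 1.3 kcal/mol too high: so the estimate came out, a miss about as large as the card's mean error of 1.6 kcal/mol. At the saddle point, in eight of ten of the card's reactions C2-O1 measures between 2.02 Å and 2.12 Å; the card's estimate is 2.07 Å, the calculated length 2.14 Å; in eight of ten of the card's reactions C4-S8 measures between 2.42 Å and 2.54 Å; the card's estimate is 2.48 Å, the calculated length 2.49 Å.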